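At the reactant end of the path, before any bond has started to change, the step as drawn is `CC(=O)[C:8]#[N+:6][N-:3]C.Cl[C:2]#[CH:5]>>CC(=O)[c:8]1[n:6][n:3](C)[c:2](Cl)[cH:5]1`. The step drawn here, read from left to right, is a 1,3-dipolar cycloaddition of a nitrile imine to an alkyne.

What are the two molecules at this end? The nitrile imine `CC(=O)[C:8]#[N+:6][N-:3]C` holds three reacting atoms in an open chain: C8, N6 and N3. C8 is joined to N6 by a triple bond, and N6 is joined to N3 by a single bond. N6 carries the formal positive charge, N3 the formal negative charge. The alkyne `Cl[C:2]#[CH:5]` brings two reacting atoms, C2 and C5, joined by a triple bond.

What does each reacting atom bear? C8 bears an acetyl group, attached through its carbonyl carbon. N3 bears a methyl group. N6 bears no group at all: its bonds go to C8 and N3 alone. On the alkyne, C2 bears the chlorine atom and C5 a hydrogen atom. Both ends of the three-atom chain thus carry a substituent, and the two alkyne carbons carry different ones.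

Which bonds form? Two bonds form, and each joins one molecule to the other. C8-C5 forms at one end of the chain, and N3-C2 forms at the other. So the carbon with the acetyl group becomes bonded to the carbon with the hydrogen, and the nitrogen with the methyl group becomes bonded to the carbon with the chlorine.

Does any bond break? None does. Every link drawn in the two reactants remains in the product. C8-N6, N6-N3 and C5-C2 stay in place as links, and each of the three changes in bond order, downward between the two ends of the path.

What stands at the product end? The product `CC(=O)[c:8]1[n:6][n:3](C)[c:2](Cl)[cH:5]1` is a five-membered ring, running C8, N6, N3, C2, C5 and back to C8, with its two nitrogens adjacent. The acetyl group is still on C8, the methyl group on N3, the chlorine on C2 and the hydrogen on C5, and N6 still bears no group.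

What lies between the two ends? At the saddle point the reacting atoms form a ring of five atoms. How far have C8-C5 and N3-C2 come there, and where does this step stand among its like?

At B3LYP-D3(BJ)/def2-SVP in the gas phase: electronic energies, counted from the complex of the two partners; a bond's progress is the share made of its change in Wiberg bond order between the path's two ends. The barrier comes to 8.3 kcal/mol, the reaction energy to -112.6 kcal/mol. The saddle point has C8-C5 at 2.17 Å (bond order 0.23) and N3-C2 at 2.91 Å (bond order 0.08). 12%: so far, on the mean, the two forming bonds have come at the saddle point; over 149 steps of the class, computed alike, the median is 15%, and the middle eight tenths run from 13% to 17%: this step lies at the lower edge of that span, within a point of its end. These steps split at their median reaction energy, -107.9 kcal/mol: the more downhill half has its saddle points at a median of 14%, the other half at 16%: 2 points apart, the more downhill half the less far along, but step by step the tie is weak (a correlation of +0.44 between reaction energy and progress; under +0.50): in this class the two halves do not part clearly; this step is of the more downhill half. Beside two other classes computed alike, from the most downhill on, each with its median reaction energy and the median of how far the bonds have come at its saddle points: this step's own class, 149 steps: -107.9 kcal/mol, 15%; 174 steps of the kind a 6 pi electrocyclic ring closure: -22.7 kcal/mol, 40%; 158 steps of the kind a loss of carbon monoxide from a furan-2,3-dione to an alpha-oxoketene: +18.8 kcal/mol, 69%. On a next step of this step's class allow for 2 points to either side of the class's median: eight of ten or more of its steps lie within that.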